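In `O=[N+]([O-])c1ccc(-[n:8]2[n:2][n:5][c:7](C(F)(F)F)[n:9]2)cc1>>O=[N+]([O-])c1ccc([N-:8][N+:9]#[C:7]C(F)(F)F)cc1.[N:2]#[N:5]`, a para-nitrophenyl group sits on the ring nitrogen N8 and a trifluoromethyl group on the ring carbon C7. The step drawn here, read from left to right, is a loss of dinitrogen from a 2-substituted tetrazole to a nitrile imine. The reactant is one neutral molecule whose five-membered ring holds four nitrogen atoms and one carbon atom; N2, N5 and N9 carry no substituent. Written with localised bonds, the ring has double bonds at N2-N5 and C7-N9 and single bonds at C7-N5 and N8-N2. The two substituted ring atoms, C7 and N8, are each bonded to one atom of the pair N2 and N5. C7-N5 and N8-N2 break, which opens the ring at both of these links and divides it between two molecules. No new connection appears on the product side: every bond between reacting atoms there joins atoms already bonded in the reactant. One product is dinitrogen, made up of N2 and N5 alone, where N2-N5 rises to a triple bond. The other product is an open chain in which N8, N9 and C7 stand in a row, and C7-N9 rises to a triple bond. In this chain N8 bears a formal negative charge and N9 a formal positive charge, neither of which is drawn in the ring of the reactant; overall the chain is neutral. Throughout this class one molecule becomes two; geometries, harmonic frequencies and energies are all computed at B3LYP-D3(BJ)/def2-SVP in the gas phase; the two reaction energies told here are taken between the separate, relaxed molecules of the two sides, as the product side's energy less the reactant side's. This step has an electronic reaction energy of 19.8 kcal/mol; with zero-point energy it stands at 15.2 kcal/mol: a correction of -4.6 kcal/mol. Zero-point energy is what vibrations hold even at absolute zero; one molecule ends as two, so some vibrations have turned into free motion, and the product side holds less zero-point energy. Class aside, over 8,144 computed steps in which one molecule becomes two, none larger than 24 non-hydrogen atoms, the median of the corrections is -3.8 kcal/mol and four in five fall between -5.0 kcal/mol and -2.4 kcal/mol; a step of an unknown class can go by this: take 3.8 kcal/mol off its electronic reaction energy, give or take 1.4 kcal/mol. The 274 steps counted for this class have their median correction at -5.2 kcal/mol, and four in five of the corrections lie between -5.4 kcal/mol and -4.8 kcal/mol; this step lies over that range. On a further step of the class the estimate of the reaction energy with zero-point energy is its electronic reaction energy less 5.2 kcal/mol, give or take 0.4 kcal/mol, as far as that range reaches from the median; such a margin covers the correction alone and says nothing of how accurate either reaction energy is. Here the rule by the count of molecules yields 16.0 kcal/mol and the calculation 15.2 kcal/mol: a gap of 0.8 kcal/mol, inside that rule's margin of 1.4 kcal/mol. Worked with the class's median, 19.8 kcal/mol less 5.2 kcal/mol comes to 14.6 kcal/mol, 0.6 kcal/mol from the computed 15.2 kcal/mol, outside the class's margin of 0.4 kcal/mol; of the two the class's rule lands nearer.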